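On seeing `O=C1CC[N+:3](=[CH2:6])[N-:4]1.CO/[CH:2]=[CH:9]/C>>CO[C@H:2]1[N:4]2C(=O)CC[N:3]2[CH2:6][C@@H:9]1C`, the forecaster thought of the two ends of a dipole meeting the two ends of a double bond. The step drawn here, read from left to right, is a 1,3-dipolar cycloaddition of an azomethine imine to an alkene. Partner A is `[CH2:6]=[N+:3]1CCC(=O)[N-:4]1`, which bears N3, N4 and C6, and partner B is `C/[CH:9]=[CH:2]/OC`, which bears C2 and C9. The ring of partner A has five atoms and carries a carbonyl group. N3 bears a formal positive charge and a double bond to the methylene carbon C6, and N4 bears a formal negative charge and is bonded to N3 and to the carbonyl carbon. Partner B has a methoxy group on C2 and a methyl group on C9, with a double bond between these two carbons. Two bonds form, C6-C9 and N4-C2, and C6-N3 and C9-C2 each drop to a single bond. The product keeps the methoxy group on C2 and the methyl group on C9, and the transition state on this path has the exo shape. Endo and exo go by the alkene's methyl group here, and not by its ether group.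

The forecaster reasoned that C6 would be the electrophilic end of the dipole and that N4 would be its nucleophilic end. It reasoned that the lone pair on N4 would spread onto the neighbouring carbonyl group, which should temper the nucleophilicity of that nitrogen without removing it. On partner B, the methoxy group should push electron density onto C9 and make that carbon the nucleophilic end. C2 would then be the carbon able to tolerate positive charge, through donation from the oxygen lone pairs. The forecaster judged that the main interaction would be donation from partner B into partner A. It concluded that C6-C9 should run ahead of N4-C2. The forecaster expected that imbalance to put the saddle point early overall. At that saddle point both forming bonds should still be long, and N4-C2 should be clearly the longer of the two. The forecaster pictured positive charge gathering on C2 at that point. The forecaster inferred the barrier above the complex from the charged and polarised dipole and the strongly donating alkene.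

The optimised structure of the saddle point has C6-C9 measuring 2.05 Å at the transition state, and the forecast of 2.15 Å for C6-C9 proved 0.10 Å too long, which counts as a hit. For the nitrogen-carbon contact the same structure has N4-C2 measuring 2.45 Å, and the forecast of 2.60 Å for N4-C2 proved 0.15 Å too long, which counts as a hit. The finished bonds of the product come to C6-C9 measuring 1.53 Å at the product end of the path and N4-C2 measuring 1.47 Å.

Distances alone leave open how far the electrons have moved. The bond orders are of Wiberg's kind, in the IAO basis and the charges are IAO charges, at B3LYP-D3(BJ)/def2-SVP. On the forming side the saddle point carries a C6-C9 bond order of 0.46 at the transition state and an N4-C2 bond order of 0.22. The bonds drawn double in the partners stand at a C6-N3 bond order of 1.34 and a C9-C2 bond order of 1.41. C6-C9 has covered 47% of the way to its product bond order, and N4-C2 has covered 24% of the way to its product bond order. On average the two forming bonds stand at 35% of their change in bond order, and the structure has a synchronicity of 0.68 at the transition state. The blind forecast that the transition state would be early holds: the saddle point is early. As for the sequence, along the path C6-C9 changes before N4-C2, and the path runs in one stage.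

The frontier orbitals come next. Among them stand the HOMO of partner B at -5.8 eV at B3LYP-D3(BJ)/def2-SVP and the LUMO of partner A at -1.7 eV at B3LYP-D3(BJ)/def2-SVP. The gap from the HOMO of partner A to the LUMO of partner B at B3LYP-D3(BJ)/def2-SVP, 7.1 eV, is larger than the gap from the HOMO of partner B to the LUMO of partner A at B3LYP-D3(BJ)/def2-SVP, 4.1 eV. Turning to the electrons that cross between the molecules, partner B has given up 0.14 e of charge at the transition state, and partner A has taken up 0.14 e of charge at the transition state.

The energies remain. What follows is electronic energy at ωB97M-V/def2-TZVP on geometries from B3LYP-D3(BJ)/def2-SVP in the gas phase, with each barrier counted from the complex of the two partners, wherever nothing else is named. The price of bending each molecule into its saddle-point shape comes first, and the electronic distortion energy of partner B at B3LYP-D3(BJ)/def2-SVP in the gas phase, 13.5 kcal/mol, is smaller than that of partner A, 15.7 kcal/mol. Set against this cost is an electronic interaction energy of -24.7 kcal/mol between the two distorted partners at the transition state at B3LYP-D3(BJ)/def2-SVP in the gas phase. Over the whole path the calculation gives a reaction energy that comes to -33.9 kcal/mol between the minima at the two ends of the path, in electronic energy at ωB97M-V/def2-TZVP//B3LYP-D3(BJ)/def2-SVP in the gas phase. The remaining question is the height of the climb to the saddle point. The barrier in electronic energy above the complex of the two partners in the gas phase, always with the saddle point and the minima on both sides as optimised at B3LYP-D3(BJ)/def2-SVP, comes to 13.9 kcal/mol at B3LYP-D3(BJ)/def2-SVP, 17.4 kcal/mol at M06-2X/6-311+G(d,p), 16.3 kcal/mol at M06-2X/6-31G(d), 11.8 kcal/mol at PBE0-D3(BJ)/def2-SVP and 17.6 kcal/mol at ωB97M-V/def2-TZVP. The blind forecast of 12.0 kcal/mol for the barrier in electronic energy above the complex of the two partners at ωB97M-V/def2-TZVP//B3LYP-D3(BJ)/def2-SVP in the gas phase proved 5.6 kcal/mol too low.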